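Student: What happens in `C/[CH:2]=[C:5](/[C:4](O)=C/O)[NH2:6]>>C[CH:2](/[C:4](O)=C/O)[C-:5]=[NH2+:6]`, and what does its barrier come to?

Tutor: The bond to be made is C4-C2, and the bond to be broken is C4-C5. The steps of one class all share one pattern of changing bonds between the same elements; in this step a carbon-carbon bond forms, a carbon-carbon bond breaks, a carbon-nitrogen single bond becomes a double bond and a carbon-carbon double bond becomes a single bond; the members are steps that start from one molecule, taken from a public data set and computed anew. Of a structure only the changing bonds, and which of them have an atom in common, decide on membership; 10 non-hydrogen atoms is the largest member's size.

Four labelled atoms take part: C2, C4, C5 and N6. The reactant is an open-chain diene. C2 carries a methyl group and one hydrogen, and its double bond joins it to C5. C5 has three neighbours: C2, the nitrogen N6 of an amino group, and C4. C4 bears a hydroxyl group and a double bond to an unlabelled carbon, which bears a second hydroxyl group and one hydrogen. In the step, C4 passes from C5 to C2, taking its hydroxyl group and its unlabelled partner with it. At the saddle point, three of the four labelled atoms, C2, C4 and C5, form a ring, and N6 lies outside it. C5-N6 rises to a double bond, and C5-C2 drops to a single bond. In the product, C2 bears the methyl group, one hydrogen, C4 and C5; C5 has C2 and N6 as its two neighbours and bears a formal negative charge; and N6, with two hydrogens, bears a formal positive charge.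

Both barriers count from the minimum at the reactant end of the path, at B3LYP-D3(BJ)/def2-SVP in the gas phase, with geometries and harmonic frequencies of that level; in this class one molecule passes through the saddle point. The zero-point energy is the vibrational energy left at absolute zero; the saddle point's share less the starting point's is added to the electronic barrier. This step's barrier is 62.5 kcal/mol in electronic energy and 60.8 kcal/mol with zero-point energy: a correction of -1.7 kcal/mol. Four in five of 110 counted steps of the class show a correction from -2.6 kcal/mol to -1.6 kcal/mol, median -2.0 kcal/mol; this step's correction lies inside that range. The rule to carry over: electronic barrier less 2.0 kcal/mol gives the barrier with zero-point energy, within 0.6 kcal/mol for at least four in five counted steps. Here: 62.5 kcal/mol less 2.0 kcal/mol leaves 60.5 kcal/mol, against 60.8 kcal/mol computed: 0.3 kcal/mol apart, inside the margin.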